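Bonds to settle in `COC(=O)[C@H]1[C@H]([N+](=O)[O-])[C@@:1]2(C)[N:7]=[N:5][C@@H:8]1[N:9]=[N:4]2>>COC(=O)[C@H]1[C@H]([N+](=O)[O-])[C:1](C)=[N:7][N:5]=[CH:8]1.[N:9]#[N:4]`: C1-N4 and N9-C8 break, and no pair of atoms that starts apart ends up joined. Note to self on the reactant: C1 and C8 are connected by three separate links. One link is N7 and N5, double-bonded to each other. Another is N4 and N9, also double-bonded to each other. The third is a pair of singly bonded carbons, each with one hydrogen. C1 carries a methyl group and is bonded to the carbon that carries the nitro group; C8 carries one hydrogen and is bonded to the carbon that carries the methyl ester group. Cut free at both ends, the N4 and N9 pair leaves as a molecule of dinitrogen, and N4-N9 rises to a triple bond. In the nitrogen link that stays, C1-N7 rises to a double bond, C8-N5 rises to a double bond, and N5-N7 drops to a single bond. The second product is a single ring of six atoms. In it, C1 is left with its methyl group, N7 and one ring carbon, and C8 with its hydrogen, N5 and one ring carbon.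

The numbers of 30 reactions of our own computing, each, as drawn, a retro-Diels-Alder loss of dinitrogen from the bridged adduct of an azine and an alkene or allene, stand together on a card (a summary in numbers, counted over reactions of one class) of this reaction's class; these reactions all start from the adduct of 3-methyl-1,2,4,5-tetrazine and an (E)-1,2-disubstituted alkene. The level is ωB97M-V/def2-TZVP//B3LYP-D3(BJ)/def2-SVP in the gas phase, the energies are electronic, and a barrier counts from the minimum at the reactant end of the path. The card's median barrier is 12.0 kcal/mol, and eight of ten of its barriers lie between 11.4 kcal/mol and 13.0 kcal/mol. Estimating each member by the median of all the others gives a mean absolute error of 0.6 kcal/mol, and 100% of the members come out within two kcal/mol. The other members' median gives this reaction 12.1 kcal/mol. 11.5 kcal/mol is the barrier from this reaction's own calculation. That lies at the lower edge of the span of the card's middle eight tenths, within 0.1 kcal/mol of that end. The estimate stands 0.6 kcal/mol too high, which is about as large as the 0.6 kcal/mol that the card errs by on the mean. The card tells the two breaking bonds by their length: in each of its reactions the shorter one and the longer one; at the saddle point, for the shorter breaking bond (N9-C8 here) the card's middle eight tenths run from 1.77 Å to 1.81 Å, the card's estimate is 1.79 Å, the calculated length 1.77 Å; for the longer breaking bond (C1-N4 here) the card's middle eight tenths run from 1.81 Å to 1.85 Å, the card's estimate is 1.83 Å, the calculated length 1.84 Å.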